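Faced with `s1[c:5]([C:6](N(C(=O)CCl)c2c(C)cccc2C)=[CH2:7])ccc1SC.C[N:4](C)[CH2:3]>>ClCC(=O)N(c1c(C)cccc1C)[C:6]([CH2:7][CH2:3][N:4](C)C)[c:5]1sc(cc1)SC`, the forecaster reasoned that a carbon-centred radical would attack the terminal alkene carbon C7 and place the unpaired electron on C6. What happens here is an addition of a carbon radical to the methylene end of a vinyl arene.

In the substrate, C6 is double-bonded to the methylene carbon C7 and carries two groups: a thiophene ring, joined through C5, and an amide nitrogen bearing a chloroacetyl group and a dimethylphenyl ring. The thiophene ring also bears a methylthio group. In the dimethylaminomethyl radical, C3 is bonded to N4, which carries two methyl groups. As drawn, one bond forms, C7-C3, and C7-C6 falls to a single bond. The product is drawn with its unpaired electron on C6.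

The forecaster reasoned that the thiophene ring, its sulfur substituent and the amide nitrogen would all stabilise the new radical. It concluded that the step should be clearly exothermic. The forecaster judged the attacking radical to be very nucleophilic because the adjacent nitrogen lone pair would raise its singly occupied orbital. The forecaster thought the alkene not strongly electron-poor, and it expected polar assistance to be modest but real. The forecaster assumed that the groups on C6 would interfere little with attack at the remote C7. From the strong exothermicity it expected an early transition state with a long forming C7-C3 bond. The electronic barrier was expected to be low. The forecaster reasoned that giving up the weak contacts between the partners would add a free energy cost, and it argued that the more ordered transition state would add to that cost.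

Gas-phase free energy (Grimme's treatment of low modes, at 298 K and 1 atm) is meant, measured from the complex of the two partners. The neural network potential OrbMol v2 provided the energies and geometries.

The one bond that forms is the place to begin. The transition state shows a C7-C3 separation of 2.42 Å at the saddle. The guess of 2.35 Å for C7-C3 is 0.07 Å shorter than the calculated value. The product has a C7-C3 distance of 1.55 Å at the product end.

Three further bonds belong beside it. The alkene bond has a C7-C6 length of 1.33 Å in the path's first minimum, a C7-C6 distance of 1.35 Å in the transition structure and a C7-C6 distance of 1.49 Å at the end of the path. The link between the alkene carbon and the ring has a C6-C5 distance of 1.47 Å at the reactant end of the path, a C6-C5 distance of 1.45 Å in the transition structure and a C6-C5 distance of 1.39 Å in the path's last minimum. On the radical's side, the computation finds N4-C3 measuring 1.38 Å at the path's reactant end, an N4-C3 distance of 1.38 Å at the saddle point and an N4-C3 distance of 1.45 Å at the product end.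

Energetically, the step comes with a -24.0 kcal/mol reaction energy between the path's two minima. For the climb to the transition state, the computation returns a barrier of 6.9 kcal/mol. The blind forecast of 7.0 kcal/mol for the barrier lies 0.1 kcal/mol over the calculated value. The barrier starts from one conformer and arrangement of the partners, and a lower one may exist. The potential imitates ωB97M-V in def2-TZVPD.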